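Student: Where along its path does this ring closure reach its top, and how high is that top?

Let us begin with what the drawing shows. The reactant is `[H]/[N:2]=[C:7](N)/[C:4](C)=[C:8](/C)N`. N2 is an imine nitrogen that carries one hydrogen and is double-bonded to C7. C7 also bears an amino group and is joined by a single bond to C4. C4 carries a methyl group and is double-bonded to C8, and C8 holds a methyl group and an amino group. The product is `C[C:4]1=[C:7](N)[NH:2][C:8]1(C)N`. The chain of four atoms N2, C7, C4 and C8 has become a ring of four atoms. For that, C8-N2 forms. C4-C8 drops to a single bond, C7-C4 rises to a double bond, and C7-N2 drops to a single bond. C8 ends with four single bonds, among them those to its methyl and amino groups.

What would one expect from the structures alone? The forecaster reasoned that this is a four-electron ring closure in which the ends of the chain would have to twist. It reasoned that the amino group on C8 should make that carbon a poor target for N2, while the amino group on C7 should help the new ring double bond. The forecaster judged that the closure would cost energy overall, so the top of the path should look like the product, with the new bond already short. The forecaster pictured a single bond-forming event with no intermediate. The barrier was expected to reflect the cost of building the small ring out of a conjugated chain.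

Two conventions are needed now. For the energies, barriers are counted from the minimum at the reactant end of the path; unless something else is named they are given in electronic energy, in the gas phase, at B3LYP-D3(BJ)/def2-SVP. For the bonds, by bond order is meant the Wiberg bond order in the IAO basis, by charge the IAO charge.

The quantity to watch on the way is the distance between C8 and N2. In the middle of the stretch, 50% into the stretch of the path in which the bonds change, the electronic energy at B3LYP-D3(BJ)/def2-SVP in the gas phase stands at 47.9 kcal/mol above the minimum at the reactant end of the path; C8-N2 is 2.05 Å long (bond order 0.48). Next, look at the same contact close to the product end. There, 97% into that stretch the energy stands at 35.2 kcal/mol; C8-N2 is 1.65 Å long (bond order 0.83).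

Where on this stretch does the top lie? The calculation finds that the transition state comes at 38% of the stretch of the path in which the bonds change. On its position: the blind forecast that the transition state would be late does not hold: judged by how far the bond changes have come, the transition state is early. On the course of the path: the forecast that the path would run in one stage holds: the path runs in one stage.

Now the height. The calculation gives a barrier of 48.6 kcal/mol in electronic energy above the minimum at the reactant end of the path at B3LYP-D3(BJ)/def2-SVP in the gas phase. On the same geometries the calculation gives a barrier of 47.2 kcal/mol in electronic energy above the minimum at the reactant end of the path at ωB97M-V/def2-TZVP//B3LYP-D3(BJ)/def2-SVP in the gas phase. On the estimate of the height: the blind forecast of 39.0 kcal/mol for the barrier in electronic energy above the minimum at the reactant end of the path at B3LYP-D3(BJ)/def2-SVP in the gas phase came out 9.6 kcal/mol too low.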